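Which groups sit on the reacting atoms, and which next to them? Read the step as drawn: `COc1ccccc1[C:5]1=[CH:1][C@@H:2](C)[C:9](=[O:6])[CH2:4]1>>COc1ccccc1[C:5](/[CH:1]=[CH:2]\C)=[CH2:4].[C-:9]#[O+:6]`. As drawn, from left to right, this step is a cheletropic loss of carbon monoxide from a cyclic ketone to a diene.

Take the left side, `COc1ccccc1[C:5]1=[CH:1][C@@H:2](C)[C:9](=[O:6])[CH2:4]1`. You have a five-membered ring of C5, C1, C2, C9 and C4, with C9 as the carbonyl carbon, double-bonded to O6. C9 has two ring neighbours: C2 carries a methyl group and one hydrogen and is a drawn stereocentre, while C4 is a methylene carbon. What lies beyond them? C2 is bonded to C1 and C4 to C5, and C1 and C5 share the ring's carbon-carbon double bond. C1 carries one hydrogen. C5 carries a phenyl ring with a methoxy group on the carbon next to the point of attachment.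

And the right side? You find two molecules. One is carbon monoxide, `[C-:9]#[O+:6]`, made of C9 and O6, with a formal negative charge on C9 and a formal positive charge on O6. The other is the diene `[CH2:4]=[C:5](/[CH:1]=[CH:2]\C)c1ccccc1OC`, whose open chain runs C4, C5, C1, C2 and ends in the methyl group. Which bonds are gone? Two break, C2-C9 and C4-C9, both at the carbonyl carbon. Which are new? No new pair of atoms is joined; the remaining changes are in the drawn bond orders. C2-C1 rises to a double bond, C5-C4 rises to a double bond, and C1-C5 drops to a single bond. C9-O6, double in the ketone, is triple in carbon monoxide. C4 is now a methylene end. C2 is no longer a stereocentre, and across the C2-C1 double bond the methyl group and C5 are drawn cis.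

The two levels differ in how the energy is computed, not in the structures: the geometries are those of B3LYP-D3(BJ)/def2-SVP; all energies are electronic energies in the gas phase; each reaction energy is taken between the separate, relaxed molecules of the two sides. At B3LYP-D3(BJ)/def2-SVP this step's reaction energy is 32.8 kcal/mol; at ωB97M-V/def2-TZVP it is 27.4 kcal/mol; the shift is -5.4 kcal/mol. Over 454 counted steps of this class, the shift has its median at -4.6 kcal/mol; -6.5 kcal/mol to -3.4 kcal/mol holds eight of ten; this step, one of those counted, lies inside that span. Given a further step of the class, take 4.6 kcal/mol off its reaction energy at B3LYP-D3(BJ)/def2-SVP to estimate the one at ωB97M-V/def2-TZVP; 1.9 kcal/mol is the margin (how far that span reaches from its median); the margin is on the shift between the two levels alone, not on how accurate either level is. For this step the rule yields 32.8 kcal/mol less 4.6 kcal/mol, that is 28.2 kcal/mol; the value computed at ωB97M-V/def2-TZVP is 27.4 kcal/mol, a gap of 0.8 kcal/mol, inside the margin.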